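Which groups sit next to the reacting atoms? On the left of the arrow you have `O=c1o[cH:1][cH:5][cH:7][cH:2]1`: C1 carries one hydrogen and is bonded to the ring oxygen, and C2 carries one hydrogen and is bonded to the carbonyl carbon. Its partner is `Cc1ccc([CH:9]=[CH2:8])cc1`, where C9 bears the benzene ring with its para methyl group and C8 is a methylene end. On the right of the arrow stands `Cc1ccc([C@H:9]2[C@@H:2]3C(=O)O[C@@H:1]([CH:5]=[CH:7]3)[CH2:8]2)cc1`. The step drawn here, read from left to right, is a Diels-Alder reaction of a 2-pyrone with an alkene.

What is each molecule? The pyrone is a cyclic ester: six ring atoms, one of them oxygen, with the carbonyl carbon right beside that oxygen. The alkene is para-methylstyrene. The product is a single bicyclic lactone, and every atom of both partners is in it.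

Which bonds are new? Two bonds form, C2-C9 and C1-C8, and no bond breaks. Walk from C1 through C5, C7, C2, C9 and C8 and you are back at C1, a new carbon ring. The ester link from C2 through the carbonyl carbon and the ring oxygen to C1 bridges that ring.

And the double bonds? C9-C8 drops to a single bond, C2-C7 and C5-C1 each drop to a single bond, and C7-C5 rises to a double bond. In the product, C1, C2 and C9 each bear one hydrogen and are drawn with a defined configuration, and C8 is a methylene group linking C1 to C9.

The two levels differ in how the energy is computed, not in the structures: the geometries are those of B3LYP-D3(BJ)/def2-SVP; electronic energies in the gas phase are used throughout; reaction energies are differences between the separate, relaxed molecules of the two sides. At B3LYP-D3(BJ)/def2-SVP this step's reaction energy is -23.3 kcal/mol; at ωB97M-V/def2-TZVP it is -29.1 kcal/mol: the reaction energy shifts by -5.8 kcal/mol. Among the 317 steps counted for this class, the median shift is -5.2 kcal/mol and eight of ten fall between -6.4 kcal/mol and -4.2 kcal/mol; this step is among those counted and lies inside that span. For a further step in this class, the reaction energy at ωB97M-V/def2-TZVP is estimated as the one at B3LYP-D3(BJ)/def2-SVP less 5.2 kcal/mol, usually to within 1.2 kcal/mol, as far as that span reaches from the median; the margin is on the shift between the two levels alone, not on how accurate either level is. For this step the rule yields -23.3 kcal/mol less 5.2 kcal/mol, that is -28.5 kcal/mol, where ωB97M-V/def2-TZVP gives -29.1 kcal/mol; the difference, 0.6 kcal/mol, is inside the margin.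

How often such an estimate holds was counted on some computed cases of the class; for further cases it may hold less often.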